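To the forecaster the reactant `C/C=C(/C)NN(C)C=O` looked like a relaxed, delocalised molecule that would have to give up its stabilisation in this step. The labelled reaction is `C/[CH:8]=[C:5](/C)N[N:4](C)[CH:3]=O>>C[C@H:8]([CH:3]=O)[C@@:5]1(C)N[N:4]1C`. Read off the drawn structures, the formyl carbon C3 is bonded to N4 in the reactant and to C8 in the product. C3-C8 forms, N4-C5 forms and N4-C3 breaks, while the double bond C5-C8 drops to a single bond. The product `C[C@H:8]([CH:3]=O)[C@@:5]1(C)N[N:4]1C` holds a three-membered ring made of C5 and the two nitrogen atoms. The four reacting atoms C3, N4, C5 and C8 form a ring of four at the transition state.

The forecaster reasoned that the formyl group shares electron density with N4 in an amide-like way, and that this sharing would be given up when N4-C3 stretches. It reasoned further that the neighbouring nitrogen donates into the alkene in an enamine-like way, and that this donation would vanish when the alkene becomes two saturated centres. The forecaster thought that a small ring containing a nitrogen-nitrogen bond would be costly to build. The product was therefore expected to lie above the reactant in energy. The forecaster inferred that the transition state should resemble the product, so that a late transition state was expected. At that geometry N4-C5 was expected to be fairly short already, and N4-C3 was expected to be substantially broken. The forecaster saw no polar or pericyclic shortcut, and it reasoned that an acyl shift with ring closure should be intrinsically costly. A high barrier was the expected outcome.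

The geometry comes next. The calculated saddle point shows C3-C8 at 1.86 Å and N4-C5 at 1.81 Å and N4-C3 at 1.56 Å at the transition state. For the two bonds to N4, N4-C5 at the transition state, 1.81 Å, is longer than N4-C3, 1.56 Å. A word on definitions is needed here: by bond order is meant the Wiberg bond order in the IAO basis, by charge the IAO charge, at B3LYP-D3(BJ)/def2-SVP on the data set's geometries. On how far each of the three bonds has come: C3-C8 has made 58% of its change in bond order at the transition state, N4-C5 has made 45% of its change in bond order, and N4-C3 has made 36% of its change in bond order. For the migrating carbon, C3-C8 is further along than N4-C3 at the transition state. The former double bond appears as C5-C8 with a bond order of 1.21 at the transition state. Over the whole set, on average the three forming and breaking bonds stand at 46% of their change in bond order, and the calculation gives a synchronicity of 0.87 at the transition state. The charges at the two alkene carbons are a charge of 0.26 e on C5 at the transition state and a charge of -0.22 e on C8.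

The energies follow one convention: the level is B3LYP-D3/TZVP in the gas phase and the energies are given in electronic energy, unless something else is named; a barrier is counted from the reactant as the data set optimised it on its own. The saddle point and the energies, at B3LYP-D3/TZVP, come from the RGD1 data set, which assigned the saddle point to this reaction with a trained classifier and reports no path followed from it at a DFT level; ours, on the data set's geometries, are the bond orders and charges, at B3LYP-D3(BJ)/def2-SVP. For the forward direction the calculation gives a barrier in electronic energy at B3LYP-D3/TZVP in the gas phase (above the reactant as the data set optimised it on its own) that comes to 69.1 kcal/mol. Between the two sides it gives a reaction energy in electronic energy at B3LYP-D3/TZVP in the gas phase (between the molecules of the two sides, each as the data set optimised it on its own) that comes to 27.0 kcal/mol. For the way back it gives a reverse barrier of 42.2 kcal/mol in electronic energy at B3LYP-D3/TZVP in the gas phase (above the product as the data set optimised it on its own).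

The verdicts can now be taken item by item. On the ring-closing bond: the blind forecast of 1.85 Å for N4-C5 at the transition state came out 0.04 Å too long, which counts as a hit. On the bond between nitrogen and the formyl carbon: the forecast of 2.15 Å for N4-C3 came out 0.59 Å too long. On the position of the saddle point: the blind forecast that the transition state would be late does not hold: this is a central transition state. On the height of the barrier: the blind forecast of 42.0 kcal/mol for the barrier in electronic energy at B3LYP-D3/TZVP in the gas phase (above the reactant as the data set optimised it on its own) came out 27.1 kcal/mol too low.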